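`C[C:9]1(C)[S:3][CH:2]=[CH:7][CH:4]=[C:6]1C#N`

As drawn, the ring holds six atoms: S3, C2, C7, C4, C6 and C9. C9, the saturated ring carbon, carries two methyl groups and is bonded to S3 and to C6. C6 carries the cyano group and has C9 on one side and C4 on the other. S3 has C2 as its other neighbour, and C2, C7 and C4 each carry one hydrogen. The step under discussion is `C[C:9]1(C)[S:3][CH:2]=[CH:7][CH:4]=[C:6]1C#N>>C[C:9](C)=[C:6](C#N)/[CH:4]=[CH:7]\[CH:2]=[S:3]`. The step drawn here, read from left to right, is a six-electron ring opening of a 2H-thiopyran, in which the bond from sulfur to the saturated ring carbon breaks, to an open-chain thiocarbonyl compound with a cis middle double bond.

In the drawn structures, S3-C9 breaks. S3-C2, C9-C6 and C4-C7 each rise to a double bond, and C6-C4 and C7-C2 each drop to a single bond.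

From the structures alone, attention would go to the substituents on C9. The forecaster reasoned that the two methyl groups would stabilise the new tetrasubstituted C9-C6 double bond. They should lower the barrier as well. A long and relatively weak S3-C9 bond should break readily. The forecaster argued that sulfur would accept its new pi bond without great penalty. It reasoned that this carbon-sulfur pi bond would still be weak. The open chain should therefore lie above the ring in energy. That should place the transition state late, toward the product side. The forecaster pictured a single process with one transition state and no intermediate. These considerations would yield one figure for the barrier, fixed ahead of any calculation.

The path itself comes next. The setting, unless another is named: electronic energy, B3LYP-D3(BJ)/def2-SVP, the gas phase, with a barrier measured from the minimum at the reactant end of the path. By bond order is meant the Wiberg bond order in the IAO basis.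

Following S3-C9 in the calculation, the point at 4% of the stretch of the path in which the bonds change has an electronic energy at B3LYP-D3(BJ)/def2-SVP in the gas phase of 7.1 kcal/mol above the minimum at the reactant end of the path, with 2.00 Å for S3-C9 (bond order 0.88). Where does S3-C9 reach the midpoint of its change? S3-C9 is half changed at 48% of the stretch of the path in which the bonds change.

Where does the transition state lie on the path? The transition state comes at 68% of that stretch. The blind forecast that the transition state would be late holds: judged by how far the bond change has come at the transition state, 77% (under 40% early, over 60% late), the transition state is late; the per cent of the stretch says where it lies on the way, which is another measure.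

How high does the path climb? The computed climb comes out as a barrier of 30.7 kcal/mol at ωB97M-V/def2-TZVP//B3LYP-D3(BJ)/def2-SVP in the gas phase, in electronic energy, above the minimum at the reactant end of the path. The path's own profile has a barrier of 24.0 kcal/mol at B3LYP-D3(BJ)/def2-SVP in the gas phase, in electronic energy, above the minimum at the reactant end of the path. The blind forecast of 33.0 kcal/mol for the barrier in electronic energy above the minimum at the reactant end of the path at B3LYP-D3(BJ)/def2-SVP in the gas phase came out 9.0 kcal/mol too high.

Returning to S3-C9, the point at 75% of the stretch of the path in which the bonds change has an electronic energy at B3LYP-D3(BJ)/def2-SVP in the gas phase of 23.9 kcal/mol above the minimum at the reactant end of the path, with 2.77 Å for S3-C9 (bond order 0.18). From the point at 75% of that stretch the energy has 3.2 kcal/mol yet to fall to the minimum at the product end of the path. The calculation gives a reaction energy of 20.7 kcal/mol at B3LYP-D3(BJ)/def2-SVP in the gas phase, in electronic energy, between the minima at the two ends of the path.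

How many stages does the path have? The blind forecast that the path would run in one stage holds: the path has a single stage.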